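Notes to self on the loss of dihydrogen from the oxetane oxime `ON=C1COC1`. The forecaster could see the drawn structures, the list of bonds that change, the level, the medium and the questions asked. It could see no length, no energy and no bond order from the calculation.

What the drawing says. The whole step is `C1O[CH2:9][C:6]1=[N:2][OH:8]>>[H][H].C1O[CH:9]=[C:6]1[N:2]=[O:8]`. C9 is a ring carbon next to the ring oxygen, and it is bonded to C6, the oxime carbon. C6 carries N2, N2 carries O8, and O8 carries H8. C9-H9 breaks, O8-H8 breaks, and H8-H9 forms. C6-C9 rises to a double bond, N2-C6 drops to a single bond, and O8-N2 rises to a double bond. The products are `[H][H]` and the nitroso compound `[O:8]=[N:2][C:6]1=[CH:9]OC1`. Count the reacting atoms round: H9, C9, C6, N2, O8, H8. That makes a ring of six atoms.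

Now the forecast. The forecaster reasoned that two strong bonds to hydrogen are traded for a hydrogen molecule and two new pi bonds. It thought the nitroso product would be rich in energy next to the oxime. It also thought that moving the double bond into the four-membered ring would raise the product side, and that the barrier would go up with it. From this the forecaster concluded that the step should cost a lot of energy. It reasoned that a step of this kind should have a transition state that looks like the product. So it expected H8-H9 to be close to the length in free dihydrogen at that point. It expected C9-H9 to be well stretched, since the forecaster judged H9 the harder hydrogen to remove. For the barrier, the forecaster assumed that conjugation in the product would help only a little.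

Then the calculation. On the form of the path, the path has a single stage. The saddle point has a single imaginary frequency of 1036i cm-1. For the geometry there, the calculation gives H8-H9 at 0.91 Å and C9-H9 at 1.78 Å and O8-H8 at 1.40 Å at the transition state. Reference values for the two bonds that break are C9-H9 at 1.11 Å at the reactant end of the path and O8-H8 at 0.98 Å. The new bond ends up as H8-H9 at 0.76 Å at the product end of the path.

Before bond orders, a convention to keep in mind: the charges are IAO charges and the bond orders are of Wiberg's kind, in the IAO basis, at B3LYP-D3(BJ)/def2-SVP. According to the calculation, the three forming and breaking bonds have made 64% of their change in bond order on average at the transition state. For the two breaking bonds, the bond order of C9-H9 at the transition state, 0.26, is smaller than that of O8-H8, 0.33. The skeleton is worth noting as well, and the calculation gives C6-C9 with a bond order of 1.26 at the transition state, N2-C6 with a bond order of 1.52 and O8-N2 with a bond order of 1.38. The two hydrogens are interesting in their charges. H9 goes from a charge of 0.13 e on H9 at the reactant end of the path to a charge of -0.07 e on H9 at the transition state. H8 goes from a charge of 0.32 e on H8 at the reactant end of the path to a charge of 0.13 e on H8 at the transition state.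

Energies next, and their convention: the level is ωB97M-V/def2-TZVP//B3LYP-D3(BJ)/def2-SVP in the gas phase and the energies are given in electronic energy, unless something else is named; a barrier is counted from the minimum at the reactant end of the path. The calculation gives a barrier of 67.8 kcal/mol in electronic energy above the minimum at the reactant end of the path at ωB97M-V/def2-TZVP//B3LYP-D3(BJ)/def2-SVP in the gas phase. Across the whole step it gives a reaction energy of 46.8 kcal/mol in electronic energy between the minima at the two ends of the path at ωB97M-V/def2-TZVP//B3LYP-D3(BJ)/def2-SVP in the gas phase. How do the other functionals see the same saddle point? According to the calculation, on this one geometry the barrier in electronic energy above the minimum at the reactant end of the path in the gas phase comes to 59.6 kcal/mol at B3LYP-D3(BJ)/def2-SVP, 69.8 kcal/mol at M06-2X/def2-TZVP and 67.8 kcal/mol at ωB97M-V/def2-TZVP.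

Verdicts, one guess at a time. On the character of the saddle point: the blind forecast that the transition state would be late holds: the transition state is late. On the new bond between the hydrogens: the blind forecast of 1.02 Å for H8-H9 at the transition state came out 0.11 Å too long, which counts as a hit. On the bond from carbon to hydrogen: the forecast of 1.50 Å for C9-H9 came out 0.28 Å too short. On the height: the blind forecast of 70.0 kcal/mol for the barrier in electronic energy above the minimum at the reactant end of the path at ωB97M-V/def2-TZVP//B3LYP-D3(BJ)/def2-SVP in the gas phase came out 2.2 kcal/mol too high.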